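Student: When someone quotes "the barrier" for this step, which number do they mean, and how high is it?

Tutor: Look at the drawing, `C[C:3]#[N+:2][S-:6].c1coc([C:9]2=[CH:5]CCC2)n1>>C[C:3]1=[N:2][S:6][C@@H:5]2CCC[C@:9]12c1ncco1`, and at what sits on the reacting atoms. C3 carries a methyl group and is joined to N2, which bears the positive charge and holds S6 with the negative charge. C9 carries the oxazole ring and belongs to a five-membered carbon ring, and C5, its partner in the double bond, carries one hydrogen. Two bonds must form, C3-C9 and S6-C5, while C9-C5 drops to a single bond and C3-N2 drops from a triple to a double bond.

As drawn, from left to right, this step is a 1,3-dipolar cycloaddition of a nitrile sulfide to an alkene.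

From these structures one would expect a very reactive dipole and a low intrinsic barrier. The forecaster expected a cost at C9, since C3 would have to approach a carbon that would become quaternary. The oxazole ring should also twist out of conjugation during bond formation. The forecaster judged that the barrier would be a balance between the reactive dipole and the cost at C9. For the reaction energy the forecaster reasoned that two pi bonds traded for two sigma bonds would make the step downhill. Consuming the unstable dipole should add to that. A new carbon-sulfur bond and lost oxazole conjugation should trim the energy released.

Now to the numbers. To fix the convention, what follows is electronic energy at ωB97M-V/def2-TZVP on geometries from B3LYP-D3(BJ)/def2-SVP in the gas phase wherever nothing else is named, with each barrier counted from the separated molecules. The calculation gives a 6.6 kcal/mol barrier in electronic energy above the separated molecules at ωB97M-V/def2-TZVP//B3LYP-D3(BJ)/def2-SVP in the gas phase. The blind forecast of 13.0 kcal/mol for the barrier in electronic energy above the separated molecules at ωB97M-V/def2-TZVP//B3LYP-D3(BJ)/def2-SVP in the gas phase was 6.4 kcal/mol too high.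

That is one number of several for the same saddle point. Zero-point energy is the vibrational energy a molecule keeps even in its lowest state. With that term included, the saddle point has a 7.9 kcal/mol barrier in electronic energy with zero-point energy above the separated molecules at ωB97M-V/def2-TZVP//B3LYP-D3(BJ)/def2-SVP in the gas phase. Enthalpy comes next, with a 7.2 kcal/mol barrier in enthalpy above the separated molecules at ωB97M-V/def2-TZVP//B3LYP-D3(BJ)/def2-SVP in the gas phase. The step to free energy brings a 20.5 kcal/mol barrier in free energy (harmonic, 1 atm) above the separated molecules at ωB97M-V/def2-TZVP//B3LYP-D3(BJ)/def2-SVP in the gas phase. Grimme's treatment of the low modes gives a 20.9 kcal/mol barrier in free energy (low modes after Grimme, 1 atm) above the separated molecules at ωB97M-V/def2-TZVP//B3LYP-D3(BJ)/def2-SVP in the gas phase. A change of standard state leaves an 18.6 kcal/mol barrier in free energy (harmonic, 1 M) above the separated molecules at ωB97M-V/def2-TZVP//B3LYP-D3(BJ)/def2-SVP in the gas phase. Both changes at once give a 19.0 kcal/mol barrier in free energy (low modes after Grimme, 1 M) above the separated molecules at ωB97M-V/def2-TZVP//B3LYP-D3(BJ)/def2-SVP in the gas phase.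

The count can also start elsewhere, at the complex that the two partners form. From that zero the calculation has a 15.0 kcal/mol barrier in electronic energy above the complex of the two partners at ωB97M-V/def2-TZVP//B3LYP-D3(BJ)/def2-SVP in the gas phase. The climb in enthalpy comes out as a 14.2 kcal/mol barrier in enthalpy above the complex of the two partners at ωB97M-V/def2-TZVP//B3LYP-D3(BJ)/def2-SVP in the gas phase. The same saddle point also shows a 17.7 kcal/mol barrier in free energy (harmonic, 1 M) above the complex of the two partners at ωB97M-V/def2-TZVP//B3LYP-D3(BJ)/def2-SVP in the gas phase.

Where does the step lead? It closes the new five-membered ring of `CC1=NS[C@@H]2CCC[C@]12c1ncco1`.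

The step shows a reaction energy of -29.0 kcal/mol in electronic energy between the minima at the two ends of the path at B3LYP-D3(BJ)/def2-SVP in the gas phase. The same ends show a reaction energy of -39.8 kcal/mol in electronic energy between the minima at the two ends of the path at ωB97M-V/def2-TZVP//B3LYP-D3(BJ)/def2-SVP in the gas phase. The two sides show a reaction energy of -48.2 kcal/mol in electronic energy between the separate, relaxed molecules of the two sides at ωB97M-V/def2-TZVP//B3LYP-D3(BJ)/def2-SVP in the gas phase. The blind forecast of -42.0 kcal/mol for the reaction energy in electronic energy between the separate, relaxed molecules of the two sides at ωB97M-V/def2-TZVP//B3LYP-D3(BJ)/def2-SVP in the gas phase was 6.2 kcal/mol too high.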